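Notes to self, reading the drawing first. In `CC(C)/[CH:4]=[S+:1]/[O-:6]` the three reacting atoms run C4, S1, O6: C4 carries an isopropyl group and one hydrogen, S1 stands in the middle with a formal positive charge, and O6 is the end with a formal negative charge. In `C[C:5](C(F)F)=[CH2:2]` the double bond joins C5, which bears a methyl and a difluoromethyl group, to C2, a bare methylene end.

The fork is about which end meets which. With the substituted carbon at oxygen, C4-C2 and O6-C5 form, as in `CC(C)/[CH:4]=[S+:1]/[O-:6].C[C:5](C(F)F)=[CH2:2]>>CC(C)[C@@H:4]1[S:1][O:6][C@:5](C)(C(F)F)[CH2:2]1`. With the substituted carbon at carbon, C4-C5 and O6-C2 form, as in `CC(C)/[CH:4]=[S+:1]/[O-:6].C[C:5](C(F)F)=[CH2:2]>>CC(C)[C@@H:4]1[S:1][O:6][CH2:2][C@:5]1(C)C(F)F`. Each of the two comes as an exo and an endo path, four paths in all. In every case the reacting atoms form a ring of five atoms at the transition state.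

The forecaster reasoned that C5 meeting C4 would force two heavily substituted carbons together. It expected that the isopropyl group would have to pass close to the methyl or the difluoromethyl group on that route. Sending C5 to the small oxygen O6 and C4 to the bare C2 should avoid this almost entirely. The forecaster thought that C2 would pair naturally with an electrophilic C4, and that O6 would tolerate the slightly electron-poor C5. The forecaster expected that both paths with the substituted carbon at oxygen would lie well below both paths with the substituted carbon at carbon. The forecaster argued that endo would bring no attraction worth its extra closeness, and that exo should have the smaller barrier in each pair.

Unless something else is named, an energy here is an electronic energy at ωB97M-V/def2-TZVP on geometries from B3LYP-D3(BJ)/def2-SVP in the gas phase, and a barrier is counted from the separated molecules. Across the four barriers, the blind forecast that the barriers would rise in the order the exo substituted carbon at oxygen path, the endo substituted carbon at oxygen path, the exo substituted carbon at carbon path and the endo substituted carbon at carbon path holds as far as the calculation tells them apart: in rising order of the barrier in electronic energy above the separated molecules at ωB97M-V/def2-TZVP//B3LYP-D3(BJ)/def2-SVP in the gas phase: the endo substituted carbon at oxygen path, 16.3 kcal/mol, and the exo substituted carbon at oxygen path, 16.9 kcal/mol, about the same; the exo substituted carbon at carbon path, 21.9 kcal/mol, and the endo substituted carbon at carbon path, 22.0 kcal/mol, about the same.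

The next question is what the transition states look like. By bond order is meant the Wiberg bond order in the IAO basis, by charge the IAO charge, at B3LYP-D3(BJ)/def2-SVP. The transition state is early in all four paths. Take the pair with the substituted carbon at oxygen: on average the two forming bonds stand at 33% of their change in bond order at the transition state of the exo substituted carbon at oxygen path, and on average the two forming bonds stand at 33% of their change in bond order at the transition state of the endo substituted carbon at oxygen path. Then the other pair: on average the two forming bonds stand at 38% of their change in bond order at the transition state of the exo substituted carbon at carbon path, and on average the two forming bonds stand at 38% of their change in bond order at the transition state of the endo substituted carbon at carbon path. Bond by bond, at the transition state of the exo substituted carbon at carbon path, O6-C2 and C4-C5 are about equally far along, and at the transition state of the endo substituted carbon at carbon path, O6-C2 and C4-C5 are about equally far along. Now all four side by side: in rising order of the synchronicity at the transition state: the endo substituted carbon at oxygen path, 0.80, and the exo substituted carbon at oxygen path, 0.80, about the same; the endo substituted carbon at carbon path, 0.94, and the exo substituted carbon at carbon path, 0.94, about the same.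

Back to the oxygen pair and its two barriers: the barrier in electronic energy above the separated molecules at ωB97M-V/def2-TZVP//B3LYP-D3(BJ)/def2-SVP in the gas phase of the endo substituted carbon at oxygen path and that of the exo substituted carbon at oxygen path lie 0.6 kcal/mol apart, which counts as about the same. On exo against endo there, the endo substituted carbon at oxygen path and the exo substituted carbon at oxygen path lie too close to name a winner. Set against the carbon pair, the barrier in electronic energy above the separated molecules at ωB97M-V/def2-TZVP//B3LYP-D3(BJ)/def2-SVP in the gas phase of the endo substituted carbon at oxygen path lies 5.6 kcal/mol below that of the exo substituted carbon at carbon path. Likewise, the barrier in electronic energy above the separated molecules at ωB97M-V/def2-TZVP//B3LYP-D3(BJ)/def2-SVP in the gas phase of the endo substituted carbon at oxygen path lies 5.7 kcal/mol below that of the endo substituted carbon at carbon path. Over all four, the spread comes to a range of 5.7 kcal/mol between the lowest and the highest value of the barrier in electronic energy above the separated molecules at ωB97M-V/def2-TZVP//B3LYP-D3(BJ)/def2-SVP in the gas phase in the series.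

Now the atoms. The alkene carbons come next: -0.30 e on C2 at the transition state of the exo substituted carbon at oxygen path, with 0.06 e on C5. Their counterparts: -0.17 e on C2 at the transition state of the exo substituted carbon at carbon path, with -0.07 e on C5. At the oxygen end of the three-atom chain, in rising order of the charge on O6 at the transition state: the endo substituted carbon at oxygen path, -0.75 e, and the exo substituted carbon at oxygen path, -0.74 e, about the same; the endo substituted carbon at carbon path, -0.68 e, and the exo substituted carbon at carbon path, -0.68 e, about the same.

Does the charge on O6 at the transition state go along with the barrier?

Among the four paths, in every pair that differs in both, the lower barrier in electronic energy above the separated molecules at ωB97M-V/def2-TZVP//B3LYP-D3(BJ)/def2-SVP in the gas phase goes with the more negative charge on O6 at the transition state.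

Now the reaction energies. In rising order of the reaction energy in electronic energy between the separate, relaxed molecules of the two sides at ωB97M-V/def2-TZVP//B3LYP-D3(BJ)/def2-SVP in the gas phase: the endo substituted carbon at oxygen path, -38.4 kcal/mol, and the exo substituted carbon at oxygen path, -37.5 kcal/mol, about the same; the endo substituted carbon at carbon path, -33.2 kcal/mol, and the exo substituted carbon at carbon path, -32.6 kcal/mol, about the same.

Does the reaction energy go along with the barrier?

Among the four paths, in every pair that differs in both, the lower barrier in electronic energy above the separated molecules at ωB97M-V/def2-TZVP//B3LYP-D3(BJ)/def2-SVP in the gas phase goes with the lower reaction energy between the separate, relaxed molecules of the two sides. The calculated paths are named endo and exo by the alkene's methyl group. The more usual naming goes by its difluoromethyl group, and swaps the two words. So wherever the forecast reasons from that group, its exo is the path called endo in the results, and its endo the path called exo, and the verdicts on it should be read with that swap.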